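`C[BH-:4](C)[N+:1](C1OCCO1)=[CH2:3]>>C[B:4](C)[N:1](C1OCCO1)[CH3:3]`

`C[BH-:4](C)[N+:1](c1cccc(Cl)c1)=[CH2:3]>>C[B:4](C)[N:1](c1cccc(Cl)c1)[CH3:3]`

As drawn, from left to right, either reaction is a hydride shift from boron to carbon in the Lewis adduct of a borane and an imine.

In the 1,3-dioxolan-2-yl member and the 3-chlorophenyl member alike, the reacting core is the same: N1 is double-bonded to the methylene carbon C3 and single-bonded to B4, and B4 carries two methyl groups and the hydrogen H4. As drawn, N1 bears a positive formal charge and B4 a negative one. In both reactions H4-C3 forms and B4-H4 breaks, and C3-N1 drops to a single bond. The one group that is changed stands on N1, the atom next to both C3 and B4. In the 1,3-dioxolan-2-yl member this group is a saturated five-membered ring of three carbons and two oxygens, attached through the carbon that lies between the two oxygens. In the 3-chlorophenyl member it is a benzene ring attached through one ring carbon, with chlorine in the meta position to that carbon. Each product is neutral. Its nitrogen N1 carries the changed group, a methyl group made up of C3 with the former H4 and its two original hydrogens, and a dimethylboryl group through B4.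

The barriers are told in electronic energy, all of them at B3LYP-D3(BJ)/def2-SVP; both members' barriers are counted from the reactant at its lowest located minimum; the energies in both media rest on the geometries optimised in the gas phase; gaps of 1.0 kcal/mol or less are left uncalled. The 1,3-dioxolan-2-yl member comes to a barrier of 24.8 kcal/mol in the gas phase, the 3-chlorophenyl member to one of 24.6 kcal/mol: the two lie 0.2 kcal/mol apart, too close to call. In a conductor-like polarizable continuum model of acetonitrile one finds a barrier of 27.7 kcal/mol for the 1,3-dioxolan-2-yl member and of 26.6 kcal/mol for the 3-chlorophenyl member; the 3-chlorophenyl member's is the lower by 1.1 kcal/mol. The 1,3-dioxolan-2-yl member's barrier moves by +2.9 kcal/mol from the gas phase to the conductor-like model of acetonitrile, the 3-chlorophenyl member's by +2.0 kcal/mol; the gap between the two, counted as the 3-chlorophenyl member's barrier less the 1,3-dioxolan-2-yl member's, changes from -0.2 kcal/mol to -1.1 kcal/mol, by 0.9 kcal/mol. Taking the counted pairs of the class together, 115 pairs of 80 reactions, a barrier's move has a median size of 2.7 kcal/mol, a gap's move one of 0.5 kcal/mol, and eight of ten gaps move by no more than 1.0 kcal/mol; the order that is called in the gas phase, in 75 pairs, stands in the conductor-like model of acetonitrile in 65, is turned round in none and is too close to call in 10; this pair is one of those counted. If a further pair of this class is in question, carry the gap over from the gas phase to the conductor-like model of acetonitrile unchanged and allow 1.0 kcal/mol, which covers eight cases of ten; a single barrier is another matter: its median move, 2.7 kcal/mol, is at least twice the gap's, 0.5 kcal/mol; these numbers leave aside how near the continuum model comes to the truth. This pair's gap moves by 0.9 kcal/mol, within the 1.0 kcal/mol that eight of ten keep; in the gas phase the two are too close to call; in the conductor-like model of acetonitrile the 3-chlorophenyl member has the lower barrier.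

How often such an estimate holds was counted on some computed cases of the class; for further cases it may hold less often.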